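Student: In `NN(O)/[CH:2]=[C:8](/[CH:1]=O)[NH2:6]>>NN(O)[CH:2]([CH:1]=O)[C-:8]=[NH2+:6]`, C2-C1 has to be made and C8-C1 broken: what does this step involve, and what barrier comes with it?

Tutor: What changes in this step is this: a carbon-carbon bond forms, a carbon-carbon bond breaks, a carbon-nitrogen single bond becomes a double bond and a carbon-carbon double bond becomes a single bond; the class of this step holds steps that start from one molecule, taken from a public data set and computed anew, that share one pattern of such changes with it. The sorting looks at the changing bonds and at which of them share an atom, at nothing beyond in the molecule; the members hold up to 10 non-hydrogen atoms.

Take the reactant as drawn. It has an open chain of three carbons, C2, C8 and C1, with a double bond between C2 and C8. C2 carries one hydrogen and a nitrogen, and that nitrogen bears a hydroxy group and an amino group. C8 carries no hydrogen: its substituents are the amino group of N6 and the formyl group, whose carbon is C1. The molecule has no ring and no formal charge.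

C8-C1 breaks and C2-C1 forms, so the formyl group, attached to C8 in the reactant, is attached to C2 in the product. At the saddle point, three of the four reacting atoms, C1, C2 and C8, form a ring, and N6 lies outside it. C8-N6 rises to a double bond, and C8-C2 drops to a single bond.

In the product, C2 has four single bonds: to its hydrogen, its nitrogen, C1 and C8. C8 has two neighbours, C2 and N6, and a formal negative charge. N6 carries two hydrogens and a formal positive charge.

In this class one molecule passes through the saddle point; level, geometries and harmonic frequencies: B3LYP-D3(BJ)/def2-SVP; an ideal gas, 298.15 K, 1 atm; barriers count from the minimum at the reactant end of the path. The Gibbs free energy of activation is the electronic barrier plus the changes in zero-point energy and thermal enthalpy, plus the entropy term, which is minus the temperature times the change in entropy. A correction of -1.0 kcal/mol leads from this step's barrier of 55.1 kcal/mol in electronic energy to 54.1 kcal/mol in free energy. 110 steps counted for the class: a median correction of -1.6 kcal/mol, four in five between -2.5 kcal/mol and -0.8 kcal/mol; this step's correction lies inside that range. With only the electronic barrier of a further step in hand: take off 1.6 kcal/mol, keep 0.9 kcal/mol as margin; at least four of five counted steps lay inside. For this step the median correction gives 53.5 kcal/mol, the computed barrier 54.1 kcal/mol: a gap of 0.6 kcal/mol, inside the margin.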